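On seeing `N[C:3](=[O:4])O` and `C[NH:1][CH:6](C)C` set against the single product `C[NH:1][C@:3](N)(O)[O:4][CH:6](C)C`, the forecaster thought at once of an alkyl group handed over inside a small ring. The drawn structures give the frame for that thought. In the reactants N1 carries a methyl group, a hydrogen and the isopropyl carbon C6, while C3 bears an amino group, a hydroxyl group and the doubly bonded O4. In the product N1-C3 is a new bond, C6-O4 is a new bond, C6-N1 is lost, and C3-O4 drops to a single bond. The reacting atoms N1, C3, O4 and C6 form a ring of four atoms at the transition state.

The forecaster reasoned that a transfer of a secondary carbon inside so small a ring should be costly. It argued that C6 would have to be partly bonded to both N1 and O4 from one side, where an alkyl transfer would want an open approach from the rear. The forecaster assumed compressed angles at C6 and at N1, and it thought that the methyl groups would add to the cost. The forecaster judged that turning the carbonyl carbon into a tetrahedral one would give up the stabilisation lent by its amino and hydroxyl neighbours. From these arguments one would expect a very high barrier.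

On the geometry, the forecaster pictured C6 about equally distant from N1 and O4, with both partial bonds expected to be stretched. It thought that the breaking bond to nitrogen should be slightly the longer of the two. The forecaster concluded that making and breaking at C6 would be about equally advanced, and it assumed that N1-C3 would be largely formed to keep the ring closed. The forecaster judged the transition state to be central.

The RGD1 data set gives the saddle point and the energies: electronic energies at B3LYP-D3/TZVP in the gas phase, each side as the set optimised it, each molecule on its own. Ours, on the set's geometries, are the bond orders (Wiberg, IAO basis) and the IAO charges, at B3LYP-D3(BJ)/def2-SVP. The set assigned the saddle point to this reaction with a trained classifier, and it reports no path followed from it at a DFT level.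

The geometry of the four-membered ring comes before any energy. For the bond that forms at the migrating carbon, the optimised saddle point has a C6-O4 distance of 2.24 Å at the transition state. The forecast of 2.00 Å for C6-O4 was 0.24 Å too short. The bond that breaks at the same carbon shows a C6-N1 distance of 2.29 Å. On this second contact of C6, the forecast of 2.05 Å for C6-N1 was 0.24 Å too short. The remaining new bond of the ring appears with an N1-C3 distance of 1.49 Å and an N1-C3 bond order of 0.87.

How far has each bond come at the saddle point? Counted in bond order, N1-C3 stands at 88% of its change in bond order, and C6-O4 stands at 33% of its change in bond order. C6-N1 stands at 66% of its change in bond order. At the migrating carbon itself, at the transition state, C6-N1 is further along than C6-O4. Counted in bond order, breaking thus runs ahead of making, against the forecast that the two would be about equally advanced. The carbonyl bond, drawn double in the reactant and single in the product, is found with a C3-O4 bond order of 1.20 at the transition state. A summary figure is available as well: on average the three forming and breaking bonds stand at 62% of their change in bond order. The spread among the bonds is expressed by a synchronicity of 0.77 at the transition state. As to where the saddle point stands between the two sides, the blind forecast that the transition state would be central does not hold: this is a late transition state.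

The energies come last. Between reactants and product the data set has a reaction energy that comes to 6.8 kcal/mol. For the back reaction there is a reverse barrier of 58.4 kcal/mol above the product. In the forward direction the calculation gives a barrier of 65.2 kcal/mol above the separate reactants. Concerning that height, the blind forecast of 62.0 kcal/mol for the barrier was 3.2 kcal/mol too low. A second calculation, at the more reliable ωB97M-V/def2-TZVP//B3LYP-D3(BJ)/def2-SVP and with each molecule at its lowest located minimum, gives this step a forward barrier of 76.7 kcal/mol.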